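Let us start with what stands on the board. The reactant `O=[C:7]1O[NH:1][NH:5][CH2:4]1` is a five-membered ring. C7 is the carbonyl carbon; it carries the exocyclic oxygen and is joined to the ring oxygen on one side and to the methylene C4 on the other. The ring oxygen is joined to N1, N1 to N5, and N5 to C4, and each nitrogen carries one hydrogen. On the product side we have `[NH:5]=[CH2:4]`, made of N5 and C4, and the three-membered ring `O=[C:7]1O[NH:1]1`, in which C7 keeps its two oxygens.

So the bookkeeping is short. N1-C7 forms across the ring. C4-C7 breaks. N1-N5 breaks. C4-N5 rises to a double bond. The reacting atoms N1, N5, C4 and C7 form a ring of four atoms at the transition state.

What would one say from the drawing alone? A forecaster reasoned that the small ring in the product should already be felt at the saddle point, so that the transition state would be late. The forecaster argued that the new bond could only close once C7 had let go of C4, so it expected C4-C7 to change before N1-C7. From that it pictured a path that would run in two stages through a single transition state: a lengthening of the two breaking bonds, then a distinct closing of N1 onto C7. The forecaster thought that two broken bonds and a costly product ring should make the barrier high, and it guessed a value for it.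

Now we walk the path. Two conventions, said once. On energies: unless something else is named, an energy here is an electronic energy at B3LYP-D3(BJ)/def2-SVP in the gas phase, and a barrier is counted from the minimum at the reactant end of the path. On bonds: by bond order is meant the Wiberg bond order in the IAO basis.

We stop on the way up and look at all three bonds at once, the contact across the ring and the two ring bonds that have to go. In the calculation, 26% into the stretch of the path in which the bonds change, the electronic energy at B3LYP-D3(BJ)/def2-SVP in the gas phase stands at 54.7 kcal/mol above the minimum at the reactant end of the path; N1-C7 is 1.72 Å long (bond order 0.34), C4-C7 is 1.55 Å long (0.92), N1-N5 is 1.70 Å long (0.89).

Next we ask where the top lies on this stretch. The computed path says that the transition state comes at 62% of the stretch of the path in which the bonds change. About its position: the blind forecast that the transition state would be late does not hold: judged by how far the bond changes have come, the transition state is central.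

How high is that top? The path's own maximum corresponds to a barrier in electronic energy above the minimum at the reactant end of the path at B3LYP-D3(BJ)/def2-SVP in the gas phase that comes to 86.7 kcal/mol. A single-point energy on the same geometries yields a barrier in electronic energy above the minimum at the reactant end of the path at ωB97M-V/def2-TZVP//B3LYP-D3(BJ)/def2-SVP in the gas phase that comes to 92.5 kcal/mol. Set against the path's own value, the blind forecast of 62.0 kcal/mol for the barrier in electronic energy above the minimum at the reactant end of the path at B3LYP-D3(BJ)/def2-SVP in the gas phase was 24.7 kcal/mol too low.

Beyond the top we look again at the same three bonds, and in particular at what is left between C4 and C7. There, 75% into the stretch of the path in which the bonds change, the electronic energy at B3LYP-D3(BJ)/def2-SVP in the gas phase stands at 79.5 kcal/mol above the minimum at the reactant end of the path; N1-C7 is 1.49 Å long (bond order 0.81), C4-C7 is 1.94 Å long (0.31), N1-N5 is 2.14 Å long (0.17).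

That leaves the sequence of the new bond and the carbon-carbon bond. For the one, N1-C7 is half changed at 42% of the stretch of the path in which the bonds change; for the other, C4-C7 is half changed at 67% of that stretch. The blind forecast that C4-C7 would change before N1-C7 along the path does not hold: along the path N1-C7 changes before C4-C7.

And the overall form of the path, whether the changes come apart into separate regions? The forecast that the path would run in two stages does not hold: along the path the bonds change in one stage.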